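`C/[CH:5]=[N+:3](/C)[O-:9].C/[CH:7]=[CH:8]/C>>C[C@H:5]1[N:3](C)[O:9][C@H:8](C)[C@H:7]1C`

`C/[CH:5]=[N+:3](/C)[O-:9].C/[CH:7]=[CH:8]/CO>>C[C@H:5]1[N:3](C)[O:9][C@H:8](CO)[C@H:7]1C`

Taken from left to right as drawn, each of the two reactions is a 1,3-dipolar cycloaddition of a nitrone to an alkene.

One change separates the two structures: the alkene carbon C8 carries a methyl group in the methyl member and a hydroxymethyl group in the hydroxymethyl member. Left-hand side, both members: two separate molecules. One is the same nitrone, with a double bond between C5 and N3, a formal plus on N3 and a formal minus on O9. The other is the alkene, with its double bond between C7 and C8. Right-hand side: one neutral molecule built on a ring of five atoms, running C5, N3, O9, C8, C7 and back to C5. Note for later, same in both members: two bonds form, C5-C7 forms and O9-C8 forms. C5-N3 drops to a single bond, C7-C8 drops to a single bond, and the formal charges on N3 and O9 are gone. The varied group stands directly on C8, an atom whose bonds change, on both sides: an alkene carbon on the left, the ring carbon bonded to O9 on the right. In the hydroxymethyl member, the hydroxyl oxygen is one carbon away from C8.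

The structures of reactants and products were optimised once, at B3LYP-D3(BJ)/def2-SVP, and their harmonic frequencies come from that level too; for both members the reaction energy is taken between the separate, relaxed molecules of the two sides, right-hand side less left-hand side; two reaction energies within 1.0 kcal/mol of each other are too close to call; otherwise the more negative one is named as the lower; the four reaction energies are computed at B3LYP-D3(BJ)/def2-SVP for the gas phase; the conditions behind a free energy are an ideal gas at 1 atm for each molecule, and 298.15 K; where two molecules become one, the free motion of two is traded for vibration in one, and the entropy so lost puts the reaction energy in free energy above the electronic one. Taken in electronic energy, the reaction energy is -28.8 kcal/mol in the methyl member's case and -30.3 kcal/mol in the hydroxymethyl member's, so that the hydroxymethyl member lies 1.5 kcal/mol lower. For the reaction energy in free energy the calculation returns -10.7 kcal/mol for the methyl member and -11.9 kcal/mol for the hydroxymethyl member; the difference comes to 1.2 kcal/mol, and the lower value belongs to the hydroxymethyl member. The hydroxymethyl member's reaction energy less the methyl member's equals the energy of an exchange on paper, in which the hydroxymethyl member's reaction runs forwards and the methyl member's backwards. From electronic energy to free energy, +18.1 kcal/mol is the shift of the methyl member's reaction energy and +18.4 kcal/mol that of the hydroxymethyl member's: the difference goes from -1.5 kcal/mol to -1.2 kcal/mol, a change of 0.3 kcal/mol. Within the class (542 counted pairs from 654 reactions), one reaction energy shifts by 17.4 kcal/mol and a pair's difference by 0.5 kcal/mol (median sizes); in eight pairs out of ten the difference changes by 1.0 kcal/mol at most; for the 389 pairs that can be ranked in electronic energy, the ranking in free energy is the same in 361, reversed in none and too close to call in 28; the pairs counted for the class include this pair. Looking ahead to the next pair of this class, the difference in electronic energy is kept as the estimate in free energy, with 1.0 kcal/mol either way covering eight cases out of ten; of the 389 ranked pairs the ranking survives in 361; single reaction energies are shifted at least twice as much, 17.4 kcal/mol against 0.5 kcal/mol in the median; the counts compare one setting with the other and give no verdict on the harmonic treatment. For this pair the rule is off by 0.3 kcal/mol, a miss within the 1.0 kcal/mol that covers eight pairs in ten; the ranking is the same both times: the hydroxymethyl member lies lower in electronic energy and in free energy.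

How often such an estimate holds was counted on some computed cases of the class; for further cases it may hold less often.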